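Which bonds does the step `FC(F)(F)[C:6](=[NH:4])[O:1][CH2:5]/[CH:3]=[CH:9]\c1ccccc1>>FC(F)(F)[C:6]([NH:4][C@H:9](c1ccccc1)[CH:3]=[CH2:5])=[O:1]` change, and where does its barrier stand between two kinds of calculation and among the steps of its class? The bond N4-C9 has to be made and the bond O1-C5 has to be broken. As drawn, from left to right, this step is a [3,3]-sigmatropic rearrangement of an allylic imidate to an amide (the Overman type). The reactant `[NH:4]=[C:6]([O:1][CH2:5]/[CH:3]=[CH:9]\c1ccccc1)C(F)(F)F` is built around C6, which carries a trifluoromethyl group, a double bond to N4 and a single bond to O1. N4 bears one hydrogen. O1 links C6 to the allylic chain, which runs from the methylene carbon C5 through C3, a carbon with one hydrogen, to C9. C3 and C9 share the double bond of the chain, and C9 carries one hydrogen and an unsubstituted phenyl ring. Across that double bond, the phenyl ring and C5 stand cis to each other, as drawn. The atoms N4, C6, O1, C5, C3 and C9 are linked in one open chain, with N4 and C9 at its two ends and O1-C5 as its middle bond. At the saddle point, these six reacting atoms form a ring with the chair shape. In the product `[CH2:5]=[CH:3][C@H:9]([NH:4][C:6](=[O:1])C(F)(F)F)c1ccccc1`, N4-C9 is the new bond and O1-C5 is lost. C6-O1 rises to a double bond, and N4-C6 drops to a single bond, which makes C6 the carbonyl carbon of the amide. C5-C3 rises to a double bond, and C3-C9 drops to a single bond, which leaves a vinyl group with C5 as its methylene end. C9 now bears N4, C3, the phenyl ring and one hydrogen, and it is a stereocentre with the configuration drawn. On geometries from B3LYP-D3(BJ)/def2-SVP throughout: electronic energies in the gas phase, with barriers from the reactant at its lowest located minimum. This step's barrier reads 40.9 kcal/mol at M06-2X/def2-TZVP and 38.4 kcal/mol at ωB97M-V/def2-TZVP, a move by -2.5 kcal/mol. The 211 steps of its class computed alike show -2.1 kcal/mol in the median for that change, eight of ten between -3.0 kcal/mol and -1.3 kcal/mol: this step lies inside that span. With the median of the class added, the barrier at M06-2X/def2-TZVP met the one at ωB97M-V/def2-TZVP within 0.9 kcal/mol in eight of ten or more of the counted steps; the same sum and allowance serve for a next step computed alike. Taken as it is, this step's barrier at M06-2X/def2-TZVP misses the one at ωB97M-V/def2-TZVP by 2.5 kcal/mol; adding the median gives 38.8 kcal/mol and leaves 0.4 kcal/mol: within the allowance. The 211 steps counted include this step.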